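Read as drawn, the case is `O=C[C:3](CCCC/[CH:5]=[CH:8]/[CH:6]=[CH2:2])=[CH2:9]>>O=C[C@@:3]12CCCC[C@H:5]1[CH:8]=[CH:6][CH2:2][CH2:9]2`. In the reactant, C3 carries an aldehyde group and stands in a double bond to C9, a methylene end. C3 also carries a chain of four methylene groups, and that chain ends at C5. C5 is one end of a unit of four carbons, with double bonds C5-C8 and C6-C2 and the single bond C6-C8 between them. C2, the other end of that unit, is again a methylene end, and C8 and C6 each carry one hydrogen.

Two bonds form, C2-C9 and C5-C3. C6-C8 rises to a double bond. C2-C6 drops to a single bond, as do C8-C5 and C9-C3. C3, C5, C8, C6, C2 and C9 now make up a ring of six atoms, and the chain closes a second ring of six atoms through C3 and C5. In the product, C3 has four carbon neighbours.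

The step drawn here, read from left to right, is an intramolecular Diels-Alder reaction.

The saddle point and the minima on both sides were optimised at B3LYP-D3(BJ)/def2-SVP, and each other level in this discussion is a single point on those geometries. The ring fusion at the saddle point is trans, and the carbonyl group on C3 is s-trans, its oxygen on the side of its bond to C3 away from the double bond C9-C3.

Two questions stay open for this one saddle point. What does each single point do to the barrier, and how high is that barrier at each level? A third concerns the reaction energy that belongs to each of them.

Unless something else is named, barriers are counted from the reactant at its lowest located minimum and given in electronic energy, in the gas phase, at B3LYP-D3(BJ)/def2-SVP.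

The single points can be taken one at a time. For the first of them, set against B3LYP-D3(BJ)/def2-SVP, B3LYP/6-31G(d)//B3LYP-D3(BJ)/def2-SVP raises the barrier, counted from the reactant at its lowest located minimum, by 9.4 kcal/mol; both barriers are in electronic energy in the gas phase. For the second, set against B3LYP-D3(BJ)/def2-SVP, M06-2X/def2-TZVP//B3LYP-D3(BJ)/def2-SVP raises the barrier, counted from the reactant at its lowest located minimum, by 5.8 kcal/mol; both barriers are in electronic energy in the gas phase. For the third, set against B3LYP-D3(BJ)/def2-SVP, PBE0-D3(BJ)/def2-SVP//B3LYP-D3(BJ)/def2-SVP lowers the barrier, counted from the reactant at its lowest located minimum, by 1.9 kcal/mol; both barriers are in electronic energy in the gas phase.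

As for the heights themselves, with the saddle point and the minima on both sides kept as optimised at B3LYP-D3(BJ)/def2-SVP, the barrier in electronic energy above the reactant at its lowest located minimum in the gas phase comes to 19.5 kcal/mol at B3LYP-D3(BJ)/def2-SVP, 28.9 kcal/mol at B3LYP/6-31G(d), 25.3 kcal/mol at M06-2X/def2-TZVP and 17.6 kcal/mol at PBE0-D3(BJ)/def2-SVP.

The reaction energies remain, for the whole passage from the open chain to the two rings. The level of the geometries gives a reaction energy that comes to -35.0 kcal/mol in electronic energy between the reactant and the product, each at its lowest located minimum at B3LYP-D3(BJ)/def2-SVP in the gas phase. Beside it stand a reaction energy that comes to -25.8 kcal/mol in electronic energy between the reactant and the product, each at its lowest located minimum at B3LYP/6-31G(d)//B3LYP-D3(BJ)/def2-SVP in the gas phase and a reaction energy that comes to -35.2 kcal/mol in electronic energy between the reactant and the product, each at its lowest located minimum at M06-2X/def2-TZVP//B3LYP-D3(BJ)/def2-SVP in the gas phase. The series closes with a reaction energy that comes to -45.5 kcal/mol in electronic energy between the reactant and the product, each at its lowest located minimum at PBE0-D3(BJ)/def2-SVP//B3LYP-D3(BJ)/def2-SVP in the gas phase.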